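Notes on this pair, read off the drawing first. Both members add `C#[N+][NH-]` across the ring double bond of a substituted cyclopentene. The propyl member runs like this: `[CH:9]#[N+:7][NH-:3].CCC[C:1]1=[CH:2]CCC1>>CCC[C@@:1]12CCC[C@@H:2]1[CH:9]=[N:7][NH:3]2`. The acetoxymethyl member starts from `CC(=O)OC[C:1]1=[CH:2]CCC1` as its alkene. The group that varies sits on C1, an atom that takes a new bond, N3-C1. Its ring neighbour C2 takes the other new bond, C9-C2. The ring that closes holds C1, C2, C9, N7 and N3. Both groups reach C1 through a methylene, and the ester part of the acetoxymethyl group lies further off.

The forecaster reasoned that any difference would have to come from the electronic character of the arm and from a through-space contact. It expected the oxygen of the acetoxymethyl arm to pull inductively and lower the unoccupied orbital of the alkene, which should tighten the frontier gap. The carbonyl oxygen of that arm might also reach the hydrogen on N3 in a weak contact, and the forecaster thought the propyl arm could offer none. The forecaster concluded that these effects would give the acetoxymethyl member the lower barrier, and it guessed a size for the gap.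

Here the level is ωB97M-V/def2-TZVP//B3LYP-D3(BJ)/def2-SVP in the gas phase, energies are told in electronic energy and a barrier is measured from the separated molecules, save where something else is named. Now the direction of the effect. The blind forecast that the acetoxymethyl member would have the lower barrier holds: the barrier in electronic energy above the separated molecules at ωB97M-V/def2-TZVP//B3LYP-D3(BJ)/def2-SVP in the gas phase for the acetoxymethyl member, 5.7 kcal/mol, is lower than that for the propyl member, 8.6 kcal/mol. As for the size of the gap, the blind forecast of 1.5 kcal/mol for the gap by which the acetoxymethyl member would lie below the other, both barriers taken in electronic energy above the separated molecules at ωB97M-V/def2-TZVP//B3LYP-D3(BJ)/def2-SVP in the gas phase, came out 1.4 kcal/mol too small, which counts as a hit. The barrier in electronic energy above the separated molecules at ωB97M-V/def2-TZVP//B3LYP-D3(BJ)/def2-SVP in the gas phase of the propyl member lies 2.9 kcal/mol above that of the acetoxymethyl member.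

On to the saddle points. The bond to ask about is N3-C1, on the carbon that carries the group. N3-C1 at the transition state of the acetoxymethyl member, 2.41 Å, is shorter than that bond at the transition state of the propyl member, 2.50 Å. Then C9-C2, on the neighbouring carbon. The acetoxymethyl member shows 2.31 Å for C9-C2 and 2.41 Å for N3-C1 at the transition state of the acetoxymethyl member, and the propyl member shows 2.28 Å for C9-C2 and 2.50 Å for N3-C1 at the transition state of the propyl member.

How far have the bonds come? The bond orders are of Wiberg's kind, in the IAO basis, at B3LYP-D3(BJ)/def2-SVP. The two members are about the same in the C9-C2 distance, the share of its change in bond order that C9-C2 has made and the share of its change in bond order that N3-C1 has made, all at the transition state. C9-C2 and N3-C1 are about equally far along at the transition state of the acetoxymethyl member. The transition state is early in both members.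

At the product end of the step, the reaction energy in electronic energy between the separate, relaxed molecules of the two sides at ωB97M-V/def2-TZVP//B3LYP-D3(BJ)/def2-SVP in the gas phase for the propyl member, -69.4 kcal/mol, is higher than that for the acetoxymethyl member, -72.2 kcal/mol. A second look at the barriers: the barrier in electronic energy above the separated molecules at B3LYP-D3(BJ)/def2-SVP in the gas phase for the acetoxymethyl member, 0.5 kcal/mol, is lower than that for the propyl member, 5.0 kcal/mol.

Does a bond length at the transition state go along with the barrier in this pair? In this pair the lower barrier in electronic energy above the separated molecules at ωB97M-V/def2-TZVP//B3LYP-D3(BJ)/def2-SVP in the gas phase goes with the shorter N3-C1 distance at the transition state.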